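Question: for the fragmentation `N[NH:5][CH2:9][C@@H:8](O)[CH:7]=O>>O[CH:8]=[CH2:9].N[NH:5][CH:7]=O`, how high is the barrier, how long are the changing bonds at the saddle point, and where between the two sides does the saddle point stand?

The forecaster pictured a closed loop of four reacting atoms on seeing the structures. It reasoned that the lone pair on the hydrazine nitrogen would reach over to the carbonyl carbon while the backbone falls apart. The forecaster argued that no hydrogen would be handed over, so that only sigma and pi bonds would be redistributed. To the forecaster such a small ring should force poor orbital overlap. The forecaster thought that the terminal amino group would make the nitrogen a better nucleophile, and that the hydroxyl group would stabilise the developing double bond. It reasoned that these helps would count for little, since two sigma bonds would be partly broken against only one new bond forming. A high barrier was therefore expected, above that of pericyclic steps with larger rings. For the geometry, the forecaster reasoned that the breaking carbon-carbon bond should be considerably stretched but not gone. The forecaster judged that the new nitrogen-carbon bond should be partly made, and that it should stand at a somewhat shorter distance than the carbon-carbon bond it replaces. With breaking and forming guessed to be about equally advanced, the transition state was expected to be central.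

The structures as drawn say this much. In the reactant `N[NH:5][CH2:9][C@@H:8](O)[CH:7]=O`, N5 is bonded to C9, C9 to C8, and C8 to the formyl carbon C7. In the products `O[CH:8]=[CH2:9]` and `N[NH:5][CH:7]=O`, the formyl carbon sits on nitrogen. So N5-C7 forms, C8-C7 breaks, C9-N5 breaks, and C8-C9 rises to a double bond. The four labelled atoms make up the ring of the transition state.

For the geometry the calculation gives lengths of 1.55 Å for N5-C7 and 1.86 Å for C8-C7 and 2.06 Å for C9-N5 at the transition state. A word on definitions is needed here: the charges are IAO charges and the bond orders are of Wiberg's kind, in the IAO basis, at B3LYP-D3(BJ)/def2-SVP on the data set's geometries. On these terms the calculation finds N5-C7 with a bond order of 0.83 at the transition state, C8-C7 with a bond order of 0.53 and C9-N5 with a bond order of 0.40. The bond between the two enol carbons appears as C8-C9 with a bond order of 1.29. On how far each has come: N5-C7 stands at 67% of its change in bond order, and C8-C7 stands at 46% of its change in bond order. For the third bond, C9-N5 stands at 61% of its change in bond order. Over the set, the three forming and breaking bonds have made 58% of their change in bond order on average, and the calculation gives a synchronicity of 0.90 at the transition state.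

Now the energies: energies are given in electronic energy at B3LYP-D3/TZVP in the gas phase, unless something else is named, and a barrier is counted from the reactant as the data set optimised it on its own. The energies are the RGD1 data set's own, at B3LYP-D3/TZVP; the set assigned the saddle point to this reaction with a trained classifier and reports no path followed from it at a DFT level; bond orders and charges are ours, at B3LYP-D3(BJ)/def2-SVP on the data set's geometries. The calculation gives a barrier of 54.4 kcal/mol in electronic energy at B3LYP-D3/TZVP in the gas phase (above the reactant as the data set optimised it on its own). Between the two sides it gives a reaction energy of 0.7 kcal/mol in electronic energy at B3LYP-D3/TZVP in the gas phase (between the molecules of the two sides, each as the data set optimised it on its own). For the back reaction it gives a 53.7 kcal/mol reverse barrier in electronic energy at B3LYP-D3/TZVP in the gas phase (above the separate products, each as the data set optimised it on its own).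

The verdicts, item by item. On the height of the step: the blind forecast of 52.0 kcal/mol for the barrier in electronic energy at B3LYP-D3/TZVP in the gas phase (above the reactant as the data set optimised it on its own) came out 2.4 kcal/mol too low. On the new bond: the blind forecast of 1.85 Å for N5-C7 at the transition state came out 0.30 Å too long. On the carbon-carbon bond that breaks: the forecast of 2.05 Å for C8-C7 came out 0.19 Å too long. On the position of the saddle point: the blind forecast that the transition state would be central holds: the saddle point is central.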